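The forecaster pictured an ethyl shift coupled to a proton transfer. That much can be checked against the drawing. The reactant `CC([C:7](N)=[O:4])[C:2](O)([OH:8])[CH2:9]C` has two hydroxyl groups and an ethyl group on C2, and a primary amide at C7. In the product `CC([C:7](N)([OH:4])[CH2:9]C)[C:2](O)=[O:8]` the ethyl group sits on C7. The C2-C9 bond breaks and the C9-C7 bond forms. The proton H8 changes oxygen: the O8-H8 bond breaks and the O4-H8 bond forms. On paper C2-O8 rises to a double bond and C7-O4 drops to a single bond.

How costly would this be? The forecaster reasoned that a neutral alkyl shift with no catalyst should be very expensive. It reasoned that the migrating carbon would have to be partly bonded to two centres at once. The forecaster thought that the amide would have to give up its delocalisation as its carbon turns tetrahedral, and that the proton would have to move in the same event. It expected some relief from the carbonyl growing at the diol carbon and from the amino group, but it judged that this relief would leave the cost of the alkyl bridge standing.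

Where would the atoms stand at the top? The forecaster expected the migrating carbon to sit roughly midway between its two partners, and it expected the new carbon-carbon bond to be somewhat the longer of the two. The proton should be roughly shared between the two oxygens. The forecaster reasoned that making and breaking would be comparably advanced and that the overall energy change would be small, so it expected a central transition state.

What has to be known next is the geometry at the saddle point, where the reacting atoms form a ring of six. For the migrating carbon the optimised structure has C9-C7 at 2.38 Å at the transition state and C2-C9 at 2.22 Å. On the new carbon-carbon distance, the forecast of 2.15 Å for C9-C7 was 0.23 Å too short. The proton is the next thing to locate, and the calculation places O4-H8 at 1.05 Å and O8-H8 at 1.48 Å. The forecast of 1.25 Å for O4-H8 was 0.20 Å too long.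

Distances alone leave open how far each bond has changed, and that needs a definition: by bond order is meant the Wiberg bond order in the IAO basis, by charge the IAO charge, at B3LYP-D3(BJ)/def2-SVP. For the ethyl group, C9-C7 has made 26% of its change in bond order at the transition state, while C2-C9 has made 63% of its change in bond order. For this group, breaking runs ahead of making, whereas the forecaster had expected the two to be comparably advanced. For the proton, O4-H8 has made 74% of its change in bond order and O8-H8 has made 76% of its change in bond order. Over all four, on average the four forming and breaking bonds stand at 60% of their change in bond order. As to the position of the saddle point, the blind forecast that the transition state would be central holds: this is a central transition state.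

How high is the climb, and from where is it counted? The convention comes before the value: barriers are counted from the minimum at the reactant end of the path; unless something else is named they are given in electronic energy, in the gas phase, at ωB97M-V/def2-TZVP//B3LYP-D3(BJ)/def2-SVP. The two ends of the path are separated by a reaction energy of 4.6 kcal/mol in electronic energy between the minima at the two ends of the path at ωB97M-V/def2-TZVP//B3LYP-D3(BJ)/def2-SVP in the gas phase. The saddle point stands at a barrier in electronic energy above the minimum at the reactant end of the path at ωB97M-V/def2-TZVP//B3LYP-D3(BJ)/def2-SVP in the gas phase that comes to 68.2 kcal/mol. Against that value, the blind forecast of 55.0 kcal/mol for the barrier in electronic energy above the minimum at the reactant end of the path at ωB97M-V/def2-TZVP//B3LYP-D3(BJ)/def2-SVP in the gas phase was 13.2 kcal/mol too low.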